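`CC[C:8]#[N+:1][N-:6]C.C[C:3]#[C:7]Br`

Two new bonds have to be made here, C8-C7 and N6-C3, and no bond of either starting molecule is given up entirely. The one molecule is `CC[C:8]#[N+:1][N-:6]C`, a chain in which C8 carries an ethyl group and a formal triple bond to the positively charged N1, while the negatively charged N6 carries a methyl group. The other is the alkyne `C[C:3]#[C:7]Br`, with a methyl group on C3 and bromine on C7. When C8 is joined to C7 and N6 to C3, a ring of five atoms closes, and the product is `CC[c:8]1[n:1][n:6](C)[c:3](C)[c:7]1Br`. In that ring the bromine stands next to the carbon with the ethyl group, and the two methyl groups are on neighbouring ring atoms.

The saddle point of this step, and the minima on both sides of it, were optimised at B3LYP-D3(BJ)/def2-SVP in the gas phase. The other levels were applied as single points on those same structures. For somebody who wants to use such a result, the open questions are plain ones. How high is the barrier? What does a change of level do to that number, when the structures are kept as they are?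

A word on conventions is needed before any energy: unless something else is named, an energy here is an electronic energy at B3LYP-D3(BJ)/def2-SVP in the gas phase, and a barrier is counted from the separated molecules.

Now the shifts, one level at a time. According to the calculation, going from B3LYP-D3(BJ)/def2-SVP to ωB97M-V/def2-TZVP//B3LYP-D3(BJ)/def2-SVP, in electronic energy in the gas phase, raises the barrier, counted from the separated molecules, by 3.4 kcal/mol. For the other single-point level, going from B3LYP-D3(BJ)/def2-SVP to ωB97X-D/def2-TZVP//B3LYP-D3(BJ)/def2-SVP, in electronic energy in the gas phase, raises the barrier, counted from the separated molecules, by 5.5 kcal/mol.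

With the shifts in hand, the barriers themselves can be set side by side in the same order of levels: the barrier in electronic energy above the separated molecules in the gas phase, always with the saddle point and the minima on both sides as optimised at B3LYP-D3(BJ)/def2-SVP, comes to 3.8 kcal/mol at B3LYP-D3(BJ)/def2-SVP, 7.2 kcal/mol at ωB97M-V/def2-TZVP and 9.3 kcal/mol at ωB97X-D/def2-TZVP.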